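Which groups sit on or next to the reacting atoms of `COC(=O)[c:7]1[cH:1][cH:2]oc(=O)[cH:4]1.C[C:3]#[CH:9]>>COC(=O)[C:7]1=[CH:1][C@@H:2]2OC(=O)[C@H:4]1[C:3](C)=[CH:9]2`?

As drawn, from left to right, this step is a Diels-Alder reaction of a 2-pyrone with an alkyne.

What surrounds the reacting atoms of the pyrone, `COC(=O)[c:7]1[cH:1][cH:2]oc(=O)[cH:4]1`? Its ring holds six atoms: five carbons and one oxygen. C2 bears a hydrogen and is bonded directly to the ring oxygen. C4 also bears a hydrogen and is bonded to the ring's carbonyl carbon. The ring oxygen and that carbonyl carbon make up the lactone group, with C2 on its oxygen side and C4 on its carbonyl side. C7, next to C4, bears the methyl ester group. C1, between C7 and C2, bears a hydrogen.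

What does the alkyne bring? In `[CH:9]#[C:3]C`, a triple bond joins C3 and C9. C3 bears the methyl group and C9 bears the terminal hydrogen.

Which new bonds join the two molecules? Two bonds form: C4-C3 and C2-C9. The methyl-bearing alkyne carbon C3 joins C4, the ring carbon beside the carbonyl carbon and beside the ester-bearing C7. The hydrogen-bearing alkyne carbon C9 joins C2, the ring carbon on the oxygen.

Which bonds already present change? C7-C1 rises to a double bond. C4-C7 drops to a single bond, and C1-C2 drops to a single bond. C3-C9 goes from the triple bond of the alkyne to a double bond in the product. Nothing breaks as drawn, and the lactone group stays whole.

What stands at the end of the step? The product is `COC(=O)[C:7]1=[CH:1][C@H:2]2[CH:9]=[C:3](C)[C@@H:4]1C(=O)O2`, a bridged bicycle with C2 and C4 as its bridgeheads. Three bridges link them, each of two atoms: C1 and C7, joined by a double bond; C9 and C3, joined by a double bond; and the ring oxygen with the carbonyl carbon. The ester group stays on C7, the methyl group stays on C3, and C2 and C4 each keep their hydrogen.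

A bond's progress is the share made of its change in Wiberg bond order from end to end of the path; the energies, electronic, in the gas phase, at B3LYP-D3(BJ)/def2-SVP, count from the complex of the two partners. This step's barrier is 24.2 kcal/mol and its reaction energy -32.0 kcal/mol. At the saddle point C4-C3 measures 2.30 Å (bond order 0.29) and C2-C9 measures 2.16 Å (bond order 0.37). On the mean the two forming bonds have come 34% of their way at the saddle point; the 157 steps of its class computed alike show a median of 33%, eight of ten between 31% and 35%: this step lies at the upper edge of that span, within a point of its end. Of these steps the half with a reaction energy of -31.9 kcal/mol or under has its saddle points at a median of 32%, the other half at 34%: in this class the bonds have come less far at the saddle points of the more downhill steps; this step is of the more downhill half. Three classes computed alike, in the order of their median reaction energies, each with that median and with the median of how far the bonds have come at its saddle points: a 1,3-dipolar cycloaddition of an azomethine ylide to an alkyne, 126 steps: -67.5 kcal/mol, 21%; this step's class, 157 steps: -31.9 kcal/mol, 33%; a 1,5-shift of an acyl group between the two oxygens of an enol ester of a 1,3-dicarbonyl compound, 183 steps: +0.3 kcal/mol, 50%. Eight of ten or more of the steps of this step's class keep within 2 points of its median; allow for as much on a next step of the class; less far the more downhill that next step is.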